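`C=C/[C:4](O)=[CH:1]\[OH:5]`

The bonds of this step change within a ring of three atoms at the saddle point, made up of C1, C4 and the migrating hydrogen H1. The reactant `C=C/[C:4](O)=[CH:1]\[OH:5]` carries H1 on C1, the carbon that also bears the hydroxyl oxygen O5, and C1 is drawn with a double bond to C4. C4 in turn holds a second hydroxyl group and a vinyl group. In the product `[H]/[O+:5]=[C-:1]\[CH:4](O)C=C` the hydrogen stands on C4. The bond C1-H1 breaks and the bond C4-H1 forms, which makes the step a shift of hydrogen between two neighbouring carbons. As drawn, C4-C1 drops to a single bond and C1-O5 rises to a double bond, and the product shows a formal negative charge on C1 and a formal positive charge on O5. The vinyl group and the hydroxyl group on C4 keep their connections throughout.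

The geometries of the saddle point and of the two adjoining minima were optimised at B3LYP-D3(BJ)/def2-SVP; the other two levels considered are single points on those structures. Three questions are open. How high is the barrier of this hydrogen shift at the level of the geometries? What do the two other functionals, each with its own basis set, give for the same climb? By how much does the value move from one level to another?

On conventions, energies are given in electronic energy at B3LYP-D3(BJ)/def2-SVP in the gas phase, unless something else is named, and a barrier is counted from the minimum at the reactant end of the path. For the barrier itself the calculation gives the following account: on the geometries optimised at B3LYP-D3(BJ)/def2-SVP, the saddle point's and those of the minima on both sides, the barrier in electronic energy above the minimum at the reactant end of the path in the gas phase comes to 62.9 kcal/mol at M06-2X/def2-TZVP, 60.9 kcal/mol at ωB97M-V/def2-TZVP and 65.4 kcal/mol at B3LYP-D3(BJ)/def2-SVP.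

The reaction energies form a separate matter. The calculation gives a reaction energy of 46.6 kcal/mol in electronic energy between the minima at the two ends of the path at B3LYP-D3(BJ)/def2-SVP in the gas phase. With the first of the other functionals it gives a reaction energy of 44.7 kcal/mol in electronic energy between the minima at the two ends of the path at M06-2X/def2-TZVP//B3LYP-D3(BJ)/def2-SVP in the gas phase. With the second it gives a reaction energy of 41.7 kcal/mol in electronic energy between the minima at the two ends of the path at ωB97M-V/def2-TZVP//B3LYP-D3(BJ)/def2-SVP in the gas phase.

There remain the shifts of the barrier against the level of the geometries, which concern this one saddle point only. According to the calculation, going from B3LYP-D3(BJ)/def2-SVP to M06-2X/def2-TZVP//B3LYP-D3(BJ)/def2-SVP, in electronic energy in the gas phase, lowers the barrier, counted from the minimum at the reactant end of the path, by 2.5 kcal/mol. Likewise, going from B3LYP-D3(BJ)/def2-SVP to ωB97M-V/def2-TZVP//B3LYP-D3(BJ)/def2-SVP, in electronic energy in the gas phase, lowers the barrier, counted from the minimum at the reactant end of the path, by 4.5 kcal/mol.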